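`C/[N+:9]([CH2-:1])=[CH:5]/[C:2](C)=O.C[C:7](CO)=[CH2:3]`

One partner has N9 at its centre, carrying a methyl group and a formal positive charge, with the two reacting carbons on either side. C1 is a methylene end with a formal negative charge. C5 is joined to N9 by a double bond and bears one hydrogen and an acetyl group, whose carbonyl carbon is C2. The other partner has a double bond between C3, a methylene end, and C7, which bears a methyl group and a hydroxymethyl group. The two ends of each partner therefore differ: C5 and C7 carry substituents, while C1 and C3 carry only hydrogens.

The reaction as drawn is `C/[N+:9]([CH2-:1])=[CH:5]/[C:2](C)=O.C[C:7](CO)=[CH2:3]>>C[N:9]1[CH2:1][CH2:3][C@:7](C)(CO)[C@H:5]1[C:2](C)=O`. The step drawn here, read from left to right, is a 1,3-dipolar cycloaddition of an azomethine ylide to an alkene. Two bonds form, C5-C7 and C1-C3, and C7-C3 and C5-N9 each drop to a single bond. The product contains a five-membered ring with one nitrogen atom. In that ring, C7 is bonded to C3, C5, the methyl group and the hydroxymethyl group, and C5 carries the acetyl group beside N9. The transition state of this path is exo, with the acetyl carbonyl group s-cis to the C5-N9 double bond.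

Two matters stay open in these drawings: the position of the transition state and the timing of the two new bonds. For the numbers that bear on them, what follows is electronic energy at B3LYP-D3(BJ)/def2-SVP in the gas phase, with each barrier counted from the complex of the two partners, wherever nothing else is named. The bond orders are of Wiberg's kind, in the IAO basis.

Where does the transition state lie? The transition state lies at 33% of the stretch of the path in which the bonds change. The bonds to look at there are C1-C3 and C5-C7, and at 33% of the stretch of the path in which the bonds change, the electronic energy at B3LYP-D3(BJ)/def2-SVP in the gas phase is 10.1 kcal/mol above the complex of the two partners, with C5-C7 at 2.68 Å (bond order 0.20), C1-C3 at 2.10 Å (0.44). For the climb to this point, the calculation gives a 10.1 kcal/mol barrier in electronic energy above the complex of the two partners at B3LYP-D3(BJ)/def2-SVP in the gas phase. Beside it stands a 14.0 kcal/mol barrier in electronic energy above the complex of the two partners at ωB97M-V/def2-TZVP//B3LYP-D3(BJ)/def2-SVP in the gas phase.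

Is this transition state early or late? Judged by how far the bond changes have come at the transition state, 32% on average (under 40% early, over 60% late), the transition state is early; the per cent of the stretch says where it lies on the way, which is another measure. Which of the two new bonds has come further at the transition state? C1-C3 is further along than C5-C7 at the transition state. Do the two bonds change together or one after the other? Along the path C1-C3 changes before C5-C7. Where does each of them reach the midpoint of its change? C1-C3 reaches half of its change at 36% of the stretch of the path in which the bonds change, and C5-C7 reaches half of its change at 64% of that stretch. The path has a single stage.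

The bond to look at next is C5-C7, and at 98% of the stretch of the path in which the bonds change, the electronic energy at B3LYP-D3(BJ)/def2-SVP in the gas phase is 24.2 kcal/mol below the complex of the two partners, with C5-C7 at 1.78 Å (bond order 0.82), C1-C3 at 1.55 Å (0.98). The point at 98% of that stretch is not the path's end: its energy stands 9.4 kcal/mol above the minimum at the product end of the path. For the step as drawn, the calculation gives a reaction energy of -33.6 kcal/mol in electronic energy between the minima at the two ends of the path at B3LYP-D3(BJ)/def2-SVP in the gas phase. For steps of this kind the more reliable ωB97M-V/def2-TZVP puts the reaction energy about 9 kcal/mol lower than B3LYP-D3(BJ)/def2-SVP does, which would make it about -43 kcal/mol for this step.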